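`CC(C)(C)[N+:6](=[CH2:2])[O-:4].N#CC[CH:5]=[CH2:1]`

Five atoms make up the ring in which the bonds change: C2, N6 and O4 from one molecule, C5 and C1 from the other. The reaction as drawn is `CC(C)(C)[N+:6](=[CH2:2])[O-:4].N#CC[CH:5]=[CH2:1]>>CC(C)(C)[N:6]1[CH2:2][C@H:5](CC#N)[CH2:1][O:4]1`. As drawn, from left to right, this step is a 1,3-dipolar cycloaddition of a nitrone to an alkene.

The reactant `[CH2:2]=[N+:6]([O-:4])C(C)(C)C` holds a chain of three atoms. C2 is a methylene end, joined by a drawn double bond to N6. N6 carries a formal positive charge and a tert-butyl group. O4 is joined to N6 by a single bond and carries a formal negative charge. The other reactant, `[CH2:1]=[CH:5]CC#N`, has a terminal double bond. C1 is its methylene end, and C5 bears the cyanomethyl group. The product `CC(C)(C)[N:6]1[CH2:2][C@H:5](CC#N)[CH2:1][O:4]1` contains a ring of five atoms and carries no formal charge. In that ring, N6 is bonded to O4 and to C2, C2 to C5, C5 to C1, and C1 to O4. The tert-butyl group remains on N6, and the cyanomethyl group remains on C5, which is a stereocentre as drawn.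

Reading the two sides against each other gives the changes. Two bonds form, C2-C5 and O4-C1, so each end of the three-atom chain meets one carbon of the double bond. C2-N6 drops to a single bond, and C5-C1 drops to a single bond.

Energies and bond orders along the path need a convention. Unless something else is named, barriers are counted from the complex of the two partners and given in electronic energy, in the gas phase, at B3LYP-D3(BJ)/def2-SVP. Bond orders are Wiberg bond orders in the IAO basis and charges are IAO charges.

The pairs of atoms to watch are C2 with C5 and O4 with C1. For these two pairs, at 25% of the stretch of the path in which the bonds change, the electronic energy at B3LYP-D3(BJ)/def2-SVP in the gas phase is 11.4 kcal/mol above the complex of the two partners, with C2-C5 at 2.57 Å (bond order 0.10), O4-C1 at 2.38 Å (0.12).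

Where does the transition state lie? The transition state comes at 56% of the stretch of the path in which the bonds change.

How high does that transition state stand? The calculation gives a barrier of 18.5 kcal/mol at B3LYP-D3(BJ)/def2-SVP in the gas phase, in electronic energy, above the complex of the two partners. Beside it stands a barrier of 21.1 kcal/mol at ωB97M-V/def2-TZVP//B3LYP-D3(BJ)/def2-SVP in the gas phase, in electronic energy, above the complex of the two partners.

How far have the two forming bonds come at the transition state? The two forming bonds have made 42% of their change in bond order at the transition state, on average: by that measure (under 40% early, over 60% late) it is central; where it lies on the way, in per cent of the stretch, is another measure. Along the path the bonds change in one stage.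

The bonds to read once more are C2-C5 and O4-C1. At 97% of the stretch of the path in which the bonds change, the electronic energy at B3LYP-D3(BJ)/def2-SVP in the gas phase is 8.8 kcal/mol below the complex of the two partners, with C2-C5 at 1.62 Å (bond order 0.93), O4-C1 at 1.60 Å (0.87).

The point at 97% of that stretch is not the path's end: its energy stands 8.8 kcal/mol above the minimum at the product end of the path. The step has a -17.6 kcal/mol reaction energy at B3LYP-D3(BJ)/def2-SVP in the gas phase, in electronic energy, between the minima at the two ends of the path.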